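`C[C:7]1(C)[C:1](=O)[O:4][C@H:8]1c1ccccc1F`

C7-C8 and O4-C1 have to break in `C[C:7]1(C)[C:1](=O)[O:4][C@H:8]1c1ccccc1F>>C[C:7](C)=[C:1]=O.Fc1ccccc1[CH:8]=[O:4]`; the new bonding lies in C7-C1 and C8-O4, which are single bonds in the reactant, and no atom pair that stands apart in the reactant becomes bonded.

As drawn, from left to right, this step is a [2+2] cycloreversion of a beta-lactone to a ketene and a carbonyl compound.

What is the starting molecule? The reactant `C[C:7]1(C)[C:1](=O)[O:4][C@H:8]1c1ccccc1F` holds a four-membered ring, C7, C1, O4 and C8 in that sequence, closed by the bond from C8 back to C7. All four bonds of this ring take part in the reaction.

What sits on the ring atoms? C1 carries a doubly bonded oxygen outside the ring, and with O4 it makes up the ester group of the lactone. O4 has its two ring bonds and nothing else. C7 carries two methyl groups and no hydrogen. C8 carries one hydrogen and a phenyl ring, and that phenyl ring has a fluorine on the carbon adjacent to the one bonded to C8. C8 is the one stereocentre of the molecule, as drawn.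

Where do the two breaking bonds lie? C7-C8 is the carbon-carbon bond between the dimethyl-substituted carbon and the aryl-substituted carbon. O4-C1 is the bond between the ring oxygen and the carbonyl carbon. They stand opposite each other in the ring and share no atom, so their loss divides the ring into two pieces of two atoms each.

What is new in the products? C7-C1 rises to a double bond in the ketene `C[C:7](C)=[C:1]=O`, where C1 now bears two double bonds, and C7 keeps its two methyl groups. C8-O4 rises to a double bond in the aldehyde `[O:4]=[CH:8]c1ccccc1F`, where C8 bears its hydrogen and the fluorinated ring and is a stereocentre no longer.

B3LYP-D3(BJ)/def2-SVP for energies, geometries and harmonic frequencies alike, an ideal gas at 298.15 K and 1 atm; in this class one molecule passes through the saddle point, and barriers count from the reactant at its lowest located minimum. Added here are the changes in zero-point energy and thermal enthalpy and the entropy term, which is minus the temperature times the change in entropy. A correction of -4.0 kcal/mol leads from 53.0 kcal/mol in electronic energy to 49.0 kcal/mol in free energy. One molecule keeps its translation and nearly all its rotation: the entropy term alone comes to -1.3 kcal/mol. 166 reactions counted for the class: a median correction of -3.4 kcal/mol, four in five between -4.2 kcal/mol and -2.7 kcal/mol; here it lies inside that range. A margin of 0.8 kcal/mol around the electronic barrier less 3.4 kcal/mol took in at least four in five of these reactions: keep it for a further reaction. Here: 49.6 kcal/mol with the median correction, 49.0 kcal/mol by the calculation: 0.6 kcal/mol apart, inside the margin. B3LYP-D3(BJ)/def2-SVP puts this step's electronic barrier too low: on the same geometries ωB97M-V/def2-TZVP gives 61.3 kcal/mol.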